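`C[C:9](/[C:2](O)=[C:5](\C)N)=[CH:3]/N`

One bond has to be made, C5-C3, and nothing has to break outright. The reaction as drawn is `C[C:9](/[C:2](O)=[C:5](\C)N)=[CH:3]/N>>C[C:9]1=[C:2](O)[C@:5](C)(N)[C@@H:3]1N`. Alongside the new bond, C2-C5 drops to a single bond, C9-C3 drops to a single bond, and C2-C9 rises to a double bond.

Read the left side as a synthetic chemist reads any starting material, group by group. It is an open chain of four carbons in the order C3, C9, C2, C5, with double bonds at C9-C3 and C2-C5 and a single bond at C2-C9 between them. C3 carries an amino group and a hydrogen. C9 carries a methyl group, C2 a hydroxyl group, and C5 a methyl group and an amino group. C5 and C3 are the two ends of the chain, so joining them closes a ring of four carbons. On the right side, C5 and C3 each have four single bonds, and the one double bond in the ring is C2-C9, with the hydroxyl group on C2 and the methyl group on C9.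

The height of the climb and the place of the transition state are the open matters, and for those we go to the calculation. In what comes, unless something else is named, an energy here is an electronic energy at B3LYP-D3(BJ)/def2-SVP in the gas phase, and a barrier is counted from the minimum at the reactant end of the path. Likewise, bond orders are Wiberg bond orders in the IAO basis and charges are IAO charges.

The atoms to watch along the path are C5 and C3, which carry the new bond. 51% into the stretch of the path in which the bonds change, the electronic energy at B3LYP-D3(BJ)/def2-SVP in the gas phase stands at 41.9 kcal/mol above the minimum at the reactant end of the path; C5-C3 is 2.30 Å long (bond order 0.36). At the transition state the reacting atoms form a ring of four atoms, C5, C2, C9 and C3.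

Where does the transition state lie? The transition state comes at 54% of the stretch of the path in which the bonds change. How does that position read in terms of the bonds? Judged by how far the bond changes have come, the transition state is central. How high is this saddle point? The calculation gives a barrier in electronic energy above the minimum at the reactant end of the path at B3LYP-D3(BJ)/def2-SVP in the gas phase that comes to 42.0 kcal/mol. Beside it stands a barrier in electronic energy above the minimum at the reactant end of the path at ωB97M-V/def2-TZVP//B3LYP-D3(BJ)/def2-SVP in the gas phase that comes to 44.5 kcal/mol.

In how many stages do the bonds change? Along the path the bonds change in one stage. Where along the stretch does the new bond stand at the midpoint of its own change? C5-C3 reaches half of its change at 60% of the stretch of the path in which the bonds change.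

Now back to C5 and C3 once more. 74% into the stretch of the path in which the bonds change, the electronic energy at B3LYP-D3(BJ)/def2-SVP in the gas phase stands at 37.4 kcal/mol above the minimum at the reactant end of the path; C5-C3 is 1.99 Å long (bond order 0.63). The point at 74% of that stretch is not the path's end: its energy stands 24.5 kcal/mol above the minimum at the product end of the path. For the step as drawn, the calculation gives a 12.9 kcal/mol reaction energy in electronic energy between the minima at the two ends of the path at B3LYP-D3(BJ)/def2-SVP in the gas phase.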